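The trifluoromethyl member is `O=c1o[cH:8][cH:2][cH:9][c:1]1C(F)(F)F.CS[C:5]#[CH:6]>>CS[C:5]1=[CH:6][C@H:8]2OC(=O)[C@:1]1(C(F)(F)F)[CH:9]=[CH:2]2`, and the methyl member is `C[c:1]1c(=O)o[cH:8][cH:2][cH:9]1.CS[C:5]#[CH:6]>>CS[C:5]1=[CH:6][C@@H:8]2OC(=O)[C@@:1]1(C)[CH:9]=[CH:2]2`.

As drawn, from left to right, either reaction is a Diels-Alder reaction of a 2-pyrone with an alkyne.

What stays the same in the trifluoromethyl member and the methyl member is the alkyne, with a methylthio group on C5 and a hydrogen on C6, and the skeleton of the pyrone. The pyrone is a six-membered ring of one oxygen and five carbons: the ring oxygen is bonded to the carbonyl carbon and to C8, and the chain C8, C2, C9, C1 leads back to the carbonyl carbon. As drawn, C8 and C2 share a double bond, and so do C9 and C1. In each reaction two bonds form, C1-C5 and C8-C6, so C5 joins the ring carbon next to the carbonyl carbon and C6 joins the ring carbon next to the ring oxygen. No connection between atoms is broken, and every atom of both molecules stands in the product. C1-C9 and C2-C8 drop to single bonds, C9-C2 rises to a double bond, and C5-C6 goes from a triple to a double bond. The one group that is changed sits on C1, an atom that gains a bond: a trifluoromethyl group in the trifluoromethyl member, a methyl group in the methyl member. Each product is a bicyclic lactone. C1 and C8 are its bridgeheads, linked by three two-atom bridges: C9 and C2, C5 and C6, and the carbonyl carbon with the ring oxygen.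

Gaps of 1.0 kcal/mol or less are left uncalled; both members' barriers are counted from the separated molecules; one set of geometries, from B3LYP-D3(BJ)/def2-SVP, serves both levels; the numbers compared are electronic energies in the gas phase. At B3LYP/def2-SVP one finds a barrier of 23.9 kcal/mol for the trifluoromethyl member and of 25.1 kcal/mol for the methyl member: the two lie 1.2 kcal/mol apart, and the trifluoromethyl member has the lower barrier. At B3LYP-D3(BJ)/def2-SVP the barrier is 14.7 kcal/mol for the trifluoromethyl member and 15.2 kcal/mol for the methyl member, a gap of 0.5 kcal/mol: too close to call. The barriers move by -9.2 kcal/mol for the trifluoromethyl member and by -9.9 kcal/mol for the methyl member between B3LYP/def2-SVP and B3LYP-D3(BJ)/def2-SVP; the gap, the methyl member's barrier less the trifluoromethyl member's, goes from +1.2 kcal/mol to +0.5 kcal/mol: a move of 0.7 kcal/mol. With 533 pairs of 315 reactions of this class counted, a barrier's move has a median size of 9.3 kcal/mol, a gap's move one of 0.9 kcal/mol, and eight of ten gaps move by no more than 2.0 kcal/mol; where the gap is called at B3LYP/def2-SVP, in 329 pairs, the order holds at B3LYP-D3(BJ)/def2-SVP in 238, turns in 6 and is too close to call in 85; this pair is among those counted. Where a further pair of the class comes in, what the gap is at B3LYP/def2-SVP serves as the estimate at B3LYP-D3(BJ)/def2-SVP, and eight of ten stay within 2.0 kcal/mol of that; against a gap's 0.9 kcal/mol, a barrier's own median move is 9.3 kcal/mol: twice as much or more; what is counted is what the change of level does to a pair's gap, not the error of either level. Worked on this pair: a move of 0.7 kcal/mol, within the allowance of 2.0 kcal/mol; the trifluoromethyl member has the lower barrier at B3LYP/def2-SVP; at B3LYP-D3(BJ)/def2-SVP the two are too close to call.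

How often such an estimate holds was counted on some computed cases of the class; for further cases it may hold less often.

B3LYP-D3(BJ)/def2-SVP puts the barriers too low: on the same geometries ωB97M-V/def2-TZVP gives 23.2 kcal/mol for the trifluoromethyl member and 23.1 kcal/mol for the methyl member.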